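`C(F)(F)(CO[C@]([NH2+:6]CCC)([O-:5])C1N2[C@@H]([C@@H]([C@@H](C)O)C2=O)SC=1CN1[C@H](CCC1)C(N)=O)F.[O:2]=[c:10]1[nH:7]cccc1`

The question is how high the barrier of this step is and where H6 stands between N6 and O2 in the transition state: `C(F)(F)(CO[C@]([NH2+:6]CCC)([O-:5])C1N2[C@@H]([C@@H]([C@@H](C)O)C2=O)SC=1CN1[C@H](CCC1)C(N)=O)F.[O:2]=[c:10]1[nH:7]cccc1>>C1CN([C@H](C1)C(=O)N)CC1=C([C@]([NH:6]CCC)(OCC(F)(F)F)[OH:5])N2[C@@H]([C@H](C2=O)[C@H](O)C)S1.c1[n:7][c:10](ccc1)[OH:2]`.

The forecaster's first thought was that the pyridone would bridge the two charged sites of the substrate as a bifunctional shuttle. The forecaster reasoned that charge separation within the zwitterion should be costly. The forecaster concluded that the step should be strongly downhill because it would neutralise the charges. The cost of turning the pyridone into its hydroxy tautomer was thought to be small by comparison. The forecaster judged that so favourable a transfer should be easy, and it committed to one figure for the barrier.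

The forecaster reasoned that the alkoxide should be by far the strongest base present, and that H7 would move first and lie largely on O5. The forecaster pictured a pyridonate-like unit paired with the ammonium as the result. The forecaster argued that this oxygen should be a strong base and that the ammonium should be a good acid, so the transfer of H6 should also be easy. The forecaster expected H6 to stay closer to N6 than to O2, with the hydrogen only moderately advanced; it guessed one length for each of these two bonds.

In the reactants N6 carries the positive charge and O5 the negative one. In the products both atoms are neutral, and the former H6 sits on O2 of a hydroxypyridine. Of the bonds to hydrogen, O5-H7 and H6-O2 form, while N6-H6 and N7-H7 break.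

The drawing shows a proton relay through 2-pyridone that turns a zwitterionic tetrahedral adduct into the neutral one.

Energies and geometries were produced by OrbMol v2, which is a neural network potential.

Barriers count from the minimum at the start of the path, in gas-phase electronic energy, unless noted; in that minimum the molecules form a single complex.

The step as drawn has a -4.2 kcal/mol reaction energy, from start to end of the path, the products staying together as one complex. The relay itself has a barrier of 4.4 kcal/mol. The blind forecast of 3.0 kcal/mol for the barrier came out 1.4 kcal/mol too low. The path began from a single starting conformer.

Next comes the structure of the saddle point. The Wiberg bond orders come from GFN2-xTB. For H7, the reactant has N7-H7 of length 1.05 Å in the path's first minimum, and the product has an O5-H7 separation of 0.99 Å at the path's end. The optimised saddle point shows N7-H7 of length 1.34 Å at the saddle beside O5-H7 of length 1.16 Å at the transition state. Its bond orders are N7-H7 with a bond order of 0.37 and O5-H7 with a bond order of 0.49. Beside these stands O2-C10 with a bond order of 1.33.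

Now H6, the hydrogen named in the question. Its two bonds appear as N6-H6 with a bond order of 0.63 and H6-O2 with a bond order of 0.25. On the nitrogen side, the reactant has N6-H6 at 1.05 Å at the start of the path. The saddle point has N6-H6 of length 1.13 Å in the transition state. The forecast of 1.20 Å for N6-H6 was 0.07 Å too long. N6-H6 in the transition structure, 1.13 Å, is shorter than N7-H7, 1.34 Å.

On the oxygen side, the product has an H6-O2 length of 0.99 Å in the path's last minimum. The saddle point has H6-O2 of length 1.41 Å in the transition state. The forecast of 1.35 Å for H6-O2 proved 0.06 Å too short. The potential approximates ωB97M-V in def2-TZVPD. To agree with DFT on steps of this kind, the energy of the saddle point was lowered by three tenths of a kcal/mol.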